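Notes on what the drawing gives me: `[c:6]1(c(Br)nn(c1C)CC(N1CCN(c2cc(c(Cl)cc2)OC)CC1)=O)[Cl:5].c1cc[c:2]([O-:4])cc1>>c1[c:2](cccc1)[O:4][c:6]1c(nn(CC(=O)N2CCN(CC2)c2cc(c(cc2)Cl)OC)c1C)Br.[Cl-:5]`. On the left, C6 sits in a ring with two adjacent nitrogens, and it bears Cl5. That ring is five-membered. The two ring neighbours of C6 are a carbon with a bromine and a carbon with a methyl group. The nitrogen beside the methyl-bearing carbon carries a methylene group, which runs through an amide carbonyl into a six-membered ring with two nitrogens. The other nitrogen of that ring holds a benzene ring with a methoxy group and a chlorine. The phenoxide has O4 on C2 of a benzene ring, and O4 carries the formal negative charge.

What happens here is an attack by an anion on a halogen-bearing aromatic carbon. C6-O4 forms and C6-Cl5 breaks. Chloride appears as a separate product.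

Open questions for later me: how high is the barrier of this step? What happens to that number when the kind of energy changes? And what happens when the count gets a different zero?

Convention for these notes: gas-phase electronic energy is meant, measured from the separate molecules, where nothing else is named. The source of energies and coordinates is a neural network potential named OrbMol v2.

Bare electronic energy comes first, and this step carries a barrier of 12.4 kcal/mol above the separate molecules, in electronic energy. Free energy is the next kind to place, with a barrier of 26.1 kcal/mol above the separate molecules, in free energy (Grimme's treatment of low modes, 1 atm and 298 K). In free energy, the barrier from the isolated molecules lies 13.7 kcal/mol higher than in electronic energy. The low-mode treatment after Grimme gives each vibration an entropy between that of a harmonic oscillator and that of a free rotor, closer to the rotor the softer the vibration, while zero-point energy and enthalpy stay harmonic. The path started from one starting conformer.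

Next question: which molecules stand at the zero of the count? With two partners there are two candidates. Beside the first figure stands a barrier of 38.9 kcal/mol above the two partners' complex, in electronic energy. Counting from the two partners' complex instead of the separate molecules adds 26.5 kcal/mol to the electronic barrier. Free energy on that same footing comes to a barrier of 38.9 kcal/mol above the complex of both partners, in free energy.

On the product side, O4 links C6 to the phenyl ring, and chloride stands alone. This step has a -16.8 kcal/mol reaction energy between the path's two minima, where the products lie together as one complex (a count from the complex of the reactants, not from the separated molecules), in electronic energy. The potential was trained to match ωB97M-V in def2-TZVPD. The energy of the saddle point was lowered by three tenths of a kcal/mol, to match DFT on like steps.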